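In the imine `[NH:7]=[CH2:2]`, C2 bears two hydrogens and N7 bears one. In the amino alcohol `CC(C)[CH:6]([NH2:1])[CH2:9]O`, C6 carries an isopropyl group, one hydrogen, the amino nitrogen N1 and the carbon C9; C9 carries two hydrogens and a hydroxyl group, and N1 carries two hydrogens, one of them named H1. The step as drawn leads to `O[CH2:9][CH2:2][NH2:7]` and `[H]/[N:1]=[CH:6]\C(C)C`. A class means here the same pattern of bonds that form, break or change their order, between the same elements; its members are steps of two public data sets, computed anew.

Two bonds of the amino alcohol are lost. The C6-C9 bond, which links the carbon bearing the amino group to the carbon bearing the hydroxyl group, breaks, and the N1-H1 bond breaks in the same step. The imine takes up both fragments across its double bond. C9, with its hydroxyl group and its two hydrogens, ends up on C2, where the new bond C9-C2 forms. H1 ends up on N7, where the new bond N7-H1 forms. C2-N7 drops to a single bond, and C6-N1 rises to a double bond. The isopropyl group and the hydrogen on C6 stay where they are, as do the other hydrogen on N1 and the two hydrogens on C2. The reacting atoms are C6, C9, C2, N7, H1 and N1, and at the saddle point they form a ring of six atoms, running in that order. New in the aminoethanol is the link between the hydroxyl-bearing C9 and C2, and N7 now bears two hydrogens. New in the other product is the double bond between C6 and N1, with one hydrogen left on N1.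

Both barriers are electronic energies in the gas phase, counted from the separated molecules, on geometries from B3LYP-D3(BJ)/def2-SVP. This step's barrier is 66.6 kcal/mol at B3LYP/def2-SVP and 59.8 kcal/mol at B3LYP-D3(BJ)/def2-SVP: it moves by -6.8 kcal/mol. For that change the class's median is -7.2 kcal/mol over 88 steps computed alike; eight of ten lie between -8.4 kcal/mol and -5.7 kcal/mol; this step lies inside that span. For a next step of this class computed alike: add the class's median to the barrier at B3LYP/def2-SVP and allow for 1.5 kcal/mol: in eight of ten or more of these steps the sum lay that near the barrier at B3LYP-D3(BJ)/def2-SVP. For this step too the sum came within the allowance: 59.4 kcal/mol, 0.4 kcal/mol from its barrier at B3LYP-D3(BJ)/def2-SVP; with nothing added the two barriers lie 6.8 kcal/mol apart; this step is one of the 88 steps counted.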